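`[CoH:3]<-1(<-[C-]#[O+])(<-[P:4](c2ccccc2)(c2ccccc2)c2ccccc2)(<-[CH:2]([C@@]2([C@H](C[C@@H](C3COC(C)(C)[C@H](CC=3)O)CC2)C(=C)C)C)=[CH2:6]1)<-[C-:1]#[O+]`

Next to cobalt Co3 sit the hydrogen H3 and the alkene C2-C6, shown here across the whole step: `[CoH:3]<-1(<-[C-]#[O+])(<-[P:4](c2ccccc2)(c2ccccc2)c2ccccc2)(<-[CH:2]([C@@]2([C@H](C[C@@H](C3COC(C)(C)[C@H](CC=3)O)CC2)C(=C)C)C)=[CH2:6]1)<-[C-:1]#[O+]>>[Co:3](<-[C-]#[O+])(<-[C-:1]#[O+])([CH2:6][CH2:2][C@]1(CC[C@@H](C[C@@H]1C(C)=C)C1=CC[C@H](O)C(C)(OC1)C)C)<-[P:4](c1ccccc1)(c1ccccc1)c1ccccc1`. The ligands on Co3 at the start include triphenylphosphine and two carbon monoxide ligands. An arrow in the drawing shows a ligand atom that lends electrons to the metal, and neighbouring carbons with arrows are held side-on as one unit. The alkene ends a side chain: C6 is its terminal methylene, and C2 carries a quaternary carbon of a six-membered ring. That ring also bears a methyl group, an isopropenyl group and a seven-membered ring holding an oxygen atom, a hydroxyl group and a ring alkene. As drawn, the step is an insertion of an alkene into a cobalt-hydrogen bond that gives the linear alkyl. The end structure holds C6 on Co3 as a methylene. C2-H3 forms while Co3-H3 and Co3-C2 turn into an agostic contact. Though it is not drawn, at the end H3 and C2 are still held by Co3, an agostic contact. The alkene starts lined up with the bond from Co3 to H3. On Co3, P4 starts opposite H3, and at the end it still stands opposite H3. The neural network potential OrbMol v2 produced both energies and geometries; OrbMol v2 was fitted to ωB97M-V/def2-TZVPD, and a small network taught at this level on similar steps corrected geometries and energies alike. The complex was treated as a singlet throughout. One arrangement of the ligands was computed. No other reactive group of the molecule was examined.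

The forecaster had the structures, the type of step, the method and a remark on the start, and no number. The forecaster counted a filled electron shell on the metal at the start and reasoned that insertion left an open site, probably soothed by a contact from a carbon-hydrogen bond beta to the metal. It took the new C2-H3 bond as that contact, with H3 ending up on the beta carbon. It judged that hydrogen moves easily, its spherical orbital bonding in many directions, and it expected a modest barrier for a partner already in place. It reasoned that the strong donor P4 weakened and polarised Co3-H3, helping the shift a little, while back-donation from the electron-rich metal held the alkene somewhat more firmly. It expected some crowding at the saddle point as H3 reached the substituted carbon C2 beside its quaternary neighbour, offset by relief once C6 sat on the metal as a primary alkyl. The forecaster judged the exchange of a metal-hydrogen bond and an alkene pi bond for a carbon-hydrogen bond and a metal-carbon bond mildly downhill, helped by the agostic contact and the steric relief. It expected an early, hydride-like saddle point, with Co3-H3 stretched only a little and C2-H3 still long, and it reasoned that C2-H3 stayed fairly long even in the agostic product.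

Gas-phase electronic energy is meant, counted from the starting minimum. The forward direction takes a climb of 1.2 kcal/mol to the saddle point. The path was followed from one starting conformer. For the barrier the forecast stood at 9.0 kcal/mol, 7.8 kcal/mol too high. The profile also holds a barrier that comes to 5.5 kcal/mol for the way back. In one direction, forward or back, the barrier lies near the error of the method. Electronic energies contain no zero-point energy, and a hydrogen moves in this step. The end lies 4.3 kcal/mol below the start. On end minus start the forecaster gave -4.0 kcal/mol, which is 0.3 kcal/mol too high. C2-H3 passes from 1.71 Å in the transition state to 1.22 Å in the product form. For C2-H3 at the saddle the forecast stood at 1.70 Å, 0.01 Å too short. Co3-H3 passes from 1.47 Å in the reactant form to 1.48 Å at the saddle point and to 1.65 Å in the product form. For Co3-H3 at the saddle point the forecast was 1.53 Å, 0.05 Å too long. In the reactant form Co3-C2 is 2.25 Å, at the transition state 2.16 Å, in the product form 2.17 Å. At the transition state Co3-C6 is 2.09 Å, in the product form 1.97 Å. In the reactant form C2-C6 is 1.36 Å, at the saddle point 1.40 Å, in the product form 1.48 Å. Co3-P4 comes to 2.17 Å at the saddle point, against 2.20 Å in the reactant form and 2.13 Å in the product form. Co3-C1 runs from 1.77 Å in the reactant form to 1.79 Å at the saddle point and to 1.82 Å in the product form. Which carbon ends on cobalt was set by the drawing and not found by the calculation.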